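`FC(F)[C:1]#[N+:5][S-:8].C[C:6](c1cccnc1)=[CH2:3]`

Notes for later, on the group at C1. C1 carries the group that varies, and it stands at one end of a three-atom chain: C1, then N5, then S8. As drawn, N5 has a formal plus charge and S8 a formal minus charge. The chain meets the same alkene in every member, `[CH2:3]=[C:6](C)c1cccnc1`. C3 is the bare methylene end of that alkene, and C6 holds a methyl group and a pyridine ring. Those two groups sit directly on a reacting atom, as does the varied group on C1.

Every member does the same thing, spelled out here for the difluoromethyl member: `FC(F)[C:1]#[N+:5][S-:8].C[C:6](c1cccnc1)=[CH2:3]>>C[C@:6]1(c2cccnc2)[S:8][N:5]=[C:1](C(F)F)[CH2:3]1`. C1-C3 forms, and S8-C6 forms. C3-C6 drops to a single bond. C1-N5 is drawn as a triple bond in the reactant and as a double bond in the product. The formal charges on N5 and S8 are gone in the drawn product. That product, `C[C@@]1(c2cccnc2)CC(C(F)F)=NS1`, is a five-membered ring holding one sulfur, one nitrogen and three carbons, and the methyl group and the pyridine ring share one of those ring carbons.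

Now what differs. The four chain partners are `FC(F)[C:1]#[N+:5][S-:8]` (difluoromethyl), `C[C:1]#[N+:5][S-:8]` (methyl), `FC(F)(F)[C:1]#[N+:5][S-:8]` (trifluoromethyl) and `N#CC[C:1]#[N+:5][S-:8]` (cyanomethyl). In all four the atom bound to C1 is a carbon, so the difference starts one bond out from the reacting atom. That carbon bears two fluorines and one hydrogen in the difluoromethyl member, and three fluorines in the trifluoromethyl member. It bears three hydrogens in the methyl member, and two hydrogens and a cyano group in the cyanomethyl member. As drawn, then, two groupings: the difluoromethyl and trifluoromethyl members have fluorine on that carbon, while the methyl and cyanomethyl members have none there. Within the second pair, the cyanomethyl member alone carries a further group on it.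

Open questions: how high is the barrier for each group on C1, and what else changes from member to member along with it?

A word on the energies: barriers are counted from the separated molecules; unless something else is named they are given in electronic energy, in the gas phase, at ωB97M-V/def2-TZVP//B3LYP-D3(BJ)/def2-SVP. How high is the climb for each member? In rising order of the barrier in electronic energy above the separated molecules at ωB97M-V/def2-TZVP//B3LYP-D3(BJ)/def2-SVP in the gas phase: the trifluoromethyl member, 4.4 kcal/mol, and the difluoromethyl member, 4.5 kcal/mol, about the same; the cyanomethyl member, 6.1 kcal/mol; the methyl member, 9.9 kcal/mol. Across the series the calculation spans a range of 5.5 kcal/mol between the lowest and the highest value of the barrier in electronic energy above the separated molecules at ωB97M-V/def2-TZVP//B3LYP-D3(BJ)/def2-SVP in the gas phase in the series.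

One quantity at a time, beginning with the whole step from both sides. What is the reaction energy of each member? In rising order of the reaction energy in electronic energy between the separate, relaxed molecules of the two sides at ωB97M-V/def2-TZVP//B3LYP-D3(BJ)/def2-SVP in the gas phase: the trifluoromethyl member, -59.5 kcal/mol; the difluoromethyl member, -58.1 kcal/mol; the cyanomethyl member, -55.8 kcal/mol; the methyl member, -48.0 kcal/mol. Does the reaction energy go along with the barrier here?

Among the four members, in every pair that differs in both, the lower barrier in electronic energy above the separated molecules at ωB97M-V/def2-TZVP//B3LYP-D3(BJ)/def2-SVP in the gas phase goes with the lower reaction energy between the separate, relaxed molecules of the two sides.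

Now to the saddle point itself. For this part, the bond orders are of Wiberg's kind, in the IAO basis and the charges are IAO charges, at B3LYP-D3(BJ)/def2-SVP. How far have the two new bonds come there? The transition state is early in all four members. Member by member, on average the two forming bonds stand at 22% of their change in bond order at the transition state of the difluoromethyl member, and on average the two forming bonds stand at 26% of their change in bond order at the transition state of the methyl member. For the other two, on average the two forming bonds stand at 22% of their change in bond order at the transition state of the trifluoromethyl member, and on average the two forming bonds stand at 23% of their change in bond order at the transition state of the cyanomethyl member.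

How evenly do C1-C3 and S8-C6 change? The calculation finds a synchronicity of 0.71 at the transition state of the difluoromethyl member and a synchronicity of 0.80 at the transition state of the methyl member. Beside these stand a synchronicity of 0.72 at the transition state of the trifluoromethyl member and a synchronicity of 0.75 at the transition state of the cyanomethyl member.

Charge next, starting at the atom that carries the varied group. The optimised structures show C1 with a charge of 0.05 e at the transition state of the difluoromethyl member and C1 with a charge of 0.12 e at the transition state of the methyl member. Alongside come C1 with a charge of 0.02 e at the transition state of the trifluoromethyl member and C1 with a charge of 0.10 e at the transition state of the cyanomethyl member. Does the charge on C1 at the transition state go along with the barrier?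

Among the four members, in every pair that differs in both, the lower barrier in electronic energy above the separated molecules at ωB97M-V/def2-TZVP//B3LYP-D3(BJ)/def2-SVP in the gas phase goes with the less positive charge on C1 at the transition state; in one further pair the barrier differs though that charge does not.

Then S8, at the other end of the chain. For this atom the computed structures have S8 with a charge of 0.00 e at the transition state of the difluoromethyl member and S8 with a charge of -0.03 e at the transition state of the methyl member. Next to them stand S8 with a charge of 0.03 e at the transition state of the trifluoromethyl member and S8 with a charge of -0.01 e at the transition state of the cyanomethyl member. Does the charge on S8 at the transition state go along with the barrier?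

Among the four members, in every pair that differs in both, the lower barrier in electronic energy above the separated molecules at ωB97M-V/def2-TZVP//B3LYP-D3(BJ)/def2-SVP in the gas phase goes with the more positive charge on S8 at the transition state; in two further pairs the barrier differs though that charge does not.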